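How do I follow this step bond by bond, from the allylic sulfoxide on the left to the compound on the right?

Let us take it slowly and begin at the reactant end of the path, with the structures: `CC(C)(C)/[CH:6]=[CH:2]/[CH2:9][S@@:1](C)=[O:5]>>CC(C)(C)[C@H:6]([O:5][S:1]C)[CH:2]=[CH2:9]`. On the left, S1 carries O5, a methyl group and the methylene carbon C9. C9 is joined to C2, C2 is double-bonded to C6, and C6 bears the tert-butyl group. On the right, O5 is bonded to C6 and to S1, S1 keeps its methyl group, and the double bond joins C2 and C9. C6 now has four different neighbours: a hydrogen, O5, C2 and the tert-butyl group. The three carbons C9, C2 and C6 stay linked in a chain on both sides of the arrow, and so do sulfur and oxygen. What differs is where that sulfur-oxygen pair is attached: through sulfur at C9 on the left, through oxygen at C6 on the right.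

Reading across the arrow, C6-O5 forms and C9-S1 breaks. In the drawing, C2-C9 rises to a double bond, C6-C2 drops to a single bond, and S1-O5 drops to a single bond. S1, O5, C6, C2 and C9 are the reacting atoms, and at the transition state they form a ring of five atoms.

The step drawn here, read from left to right, is a [2,3]-sigmatropic rearrangement of an allylic sulfoxide or selenoxide (the Mislow-Evans type).

Two conventions come in here. What follows is electronic energy at B3LYP-D3(BJ)/def2-SVP in the gas phase wherever nothing else is named, with each barrier counted from the minimum at the reactant end of the path. In the same way, the bond orders are of Wiberg's kind, in the IAO basis.

Now look at C6 and O5, and at C9 and S1, in the middle of the path: at 50% of the stretch of the path in which the bonds change the electronic energy at B3LYP-D3(BJ)/def2-SVP in the gas phase is 11.1 kcal/mol above the minimum at the reactant end of the path, with C6-O5 at 2.13 Å (bond order 0.31), C9-S1 at 2.45 Å (0.37).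

How high is the top of the path? The climb comes out as a barrier of 11.1 kcal/mol in electronic energy above the minimum at the reactant end of the path at B3LYP-D3(BJ)/def2-SVP in the gas phase. Beside it stands a barrier of 23.7 kcal/mol in electronic energy above the minimum at the reactant end of the path at ωB97M-V/def2-TZVP//B3LYP-D3(BJ)/def2-SVP in the gas phase.

Where does the transition state lie? The transition state lies at 53% of the stretch of the path in which the bonds change.

How far have the forming and breaking bonds changed there? The two forming and breaking bonds have made 46% of their change in bond order at the transition state, on average: by that measure (under 40% early, over 60% late) it is central; where it lies on the way, in per cent of the stretch, is another measure.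

The path has a single stage.

Now go back to C6-O5 and C9-S1 once again, on the far side of the top: at 98% of the stretch of the path in which the bonds change the electronic energy at B3LYP-D3(BJ)/def2-SVP in the gas phase is 2.0 kcal/mol below the minimum at the reactant end of the path, with C6-O5 at 1.49 Å (bond order 0.87), C9-S1 at 2.90 Å (0.04).

Note that the point at 98% of that stretch is not the path's end: its energy stands 7.7 kcal/mol above the minimum at the product end of the path. The step comes with a -9.7 kcal/mol reaction energy in electronic energy between the minima at the two ends of the path at B3LYP-D3(BJ)/def2-SVP in the gas phase. Oxidised sulfur needs a larger basis than def2-SVP. On the same geometries the more reliable ωB97M-V/def2-TZVP gives this step a reaction energy of -0.1 kcal/mol. In solution an allylic sulfoxide is as a rule more stable than its sulfenate, so that rearrangement usually runs slightly uphill.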